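`FC(F)(F)[C:5]([CH:7]=[C:9]=[O:6])=[O:4].C[Si](C)(C)[C:10]#[CH:1]`

A trifluoromethyl group sits on C5, which also carries the carbonyl oxygen O4, and a trimethylsilyl group sits on C10 of the alkyne, in the reaction as drawn: `FC(F)(F)[C:5]([CH:7]=[C:9]=[O:6])=[O:4].C[Si](C)(C)[C:10]#[CH:1]>>C[Si](C)(C)[c:10]1[c:9](=[O:6])[cH:7][c:5](C(F)(F)F)[o:4][cH:1]1`.

The step drawn here, read from left to right, is a [4+2] cycloaddition of an alpha-oxoketene with an alkyne to a 4H-pyran-4-one.

Which atoms does each molecule bring? The alpha-oxoketene brings the chain O4, C5, C7, C9. O4 is double-bonded to C5, C5 is single-bonded to C7, and C7 is double-bonded to C9, which also holds O6 by a double bond. C7 bears one hydrogen. The alkyne brings C1 and C10, joined by a triple bond. C1 bears one hydrogen, and C10 bears the silicon of the trimethylsilyl group.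

Which new bonds join the two molecules? Two bonds form, one at each end of the chain. O4-C1 forms between the carbonyl oxygen and the hydrogen-bearing alkyne carbon. C9-C10 forms between the ketene carbon and the silicon-bearing alkyne carbon.

What becomes of the bonds within each molecule? O4-C5 drops to a single bond. C5-C7 rises to a double bond. C7-C9 drops to a single bond. The triple bond C1-C10 gives way to a double bond.

What does the product hold that is new? A six-membered ring closes through O4, C1, C10, C9, C7 and C5, with O4 as the ring oxygen between C1 and C5. C9 is now a ring carbonyl carbon bearing O6.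

Electronic energies in the gas phase, barriers from the separated molecules; both levels on geometries from B3LYP-D3(BJ)/def2-SVP. Between B3LYP-D3(BJ)/def2-SVP and B3LYP-D3(BJ)/def2-TZVP this step's barrier moves by +4.0 kcal/mol: from 9.3 kcal/mol to 13.3 kcal/mol. The 127 steps of its class computed alike show +3.4 kcal/mol in the median for that change, eight of ten between +2.9 kcal/mol and +4.1 kcal/mol: this step lies inside that span. A next step of this class computed alike: its barrier at B3LYP-D3(BJ)/def2-SVP plus the class's median, give or take 0.7 kcal/mol, is what to expect at B3LYP-D3(BJ)/def2-TZVP: it held in eight of ten or more of these steps. This step's own sum, 12.7 kcal/mol, misses its barrier at B3LYP-D3(BJ)/def2-TZVP by 0.6 kcal/mol: within the allowance; taken as it is, the barrier at B3LYP-D3(BJ)/def2-SVP misses that at B3LYP-D3(BJ)/def2-TZVP by 4.0 kcal/mol; this step is itself among the 127 steps counted.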